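Let us look at the groups around the reacting atoms in `C[C@]1(c2c(F)c(F)cc(N(C[CH:2]=[CH2:6])C(=O)c3ccc(Cl)cn3)[c:7]2)N=C(N)S[C@@]2(C#N)C[C@H]21>>C[C@]1(c2c(F)c(F)cc3[c:7]2[CH2:6][CH:2]CN3C(=O)c2ccc(Cl)cn2)N=C(N)S[C@@]2(C#N)C[C@H]21`. C7 is a carbon of the difluorinated benzene ring, drawn with an open valence and with no hydrogen. One ring neighbour of C7 carries the amide nitrogen; the other carries the quaternary carbon of the sulfur-containing ring, which also bears a methyl group. The amide nitrogen bears the chloropyridine carbonyl group and the allyl group. In that allyl group, C2 is the inner alkene carbon, joined to the methylene on nitrogen, and C6 is the terminal methylene. On the right-hand side, C6 is bonded to C7 and C2 carries the open valence. C6-C7 forms, and C6-C2 becomes single.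

In kind, the step is an attack of an aryl radical on an allyl group that closes a six-membered ring.

The allyl double bond shows a C6-C2 length of 1.32 Å at the path's start. How far apart are C6 and C7 in the transition structure, and how long is C6-C2 there? The optimised structure has C6-C7 of length 2.31 Å in the transition state, alongside C6-C2 measuring 1.35 Å in the transition state. In the product, the new ring holds C6-C7 measuring 1.52 Å at the product end of the path, with C6-C2 at 1.49 Å at the end of the path.

We turn to the energies, and counting starts at the reactant-side minimum, with gas-phase free energy (298 K and 1 atm, low modes after Grimme). The origin of both geometries and energies is OrbMol v2, which is a neural network potential. How high is the barrier to this closure? The calculation gives a barrier of 6.3 kcal/mol. And where does the step end, with the open valence on C2? The balance of the step is a reaction energy of -30.0 kcal/mol from the first minimum to the last. The barrier rests on one initial conformer. The potential approximates ωB97M-V in def2-TZVPD.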